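`CC(=O)[N:3]=[S@@:7](C(C)(C)C)[CH2:1][CH:9]=[CH2:2]`

On the left-hand side, S7 carries a tert-butyl group and a doubly bonded N3, and N3 carries an acetyl group. The third group on S7 is an allyl chain: S7 is bonded to the methylene carbon C1, C1 to C9, and C9 by a double bond to the terminal carbon C2. The whole change as drawn is `CC(=O)[N:3]=[S@@:7](C(C)(C)C)[CH2:1][CH:9]=[CH2:2]>>CC(=O)[N:3]([CH2:2][CH:9]=[CH2:1])[S:7]C(C)(C)C`.

As drawn, from left to right, this step is a [2,3] rearrangement of an allyl sulfilimine to an N-allyl sulfenamide.

Which bonds are at stake? C2-N3 forms and C1-S7 breaks. C9-C1 rises to a double bond, and C2-C9 and N3-S7 each drop to a single bond. On the right-hand side, N3 holds the acetyl group, S7 and C2, and S7 keeps its tert-butyl group.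

What could one expect from these structures alone? The forecaster judged C1-S7 to be a weak bond and C2-N3 a strong one. It expected C1-S7 to run ahead of C2-N3 for that reason. The forecaster reasoned that the strong driving force would pull the transition state toward the reactant side, so that it should lie early. The forecaster pictured both bond changes in a single smooth stage with no intermediate. The forecaster reasoned that the acetyl group on N3 would lower its nucleophilicity and raise the barrier somewhat. It expected the allylic stabilisation of the departing C1 to hold the barrier down.

Now to the calculation, where barriers are counted from the minimum at the reactant end of the path; unless something else is named they are given in electronic energy, in the gas phase, at B3LYP-D3(BJ)/def2-SVP. Alongside that convention, the charges are IAO charges and the bond orders are of Wiberg's kind, in the IAO basis. The pair to watch is C2-N3 and C1-S7: at 1% of the stretch of the path in which the bonds change the electronic energy at B3LYP-D3(BJ)/def2-SVP in the gas phase is 3.4 kcal/mol above the minimum at the reactant end of the path, with C2-N3 at 2.97 Å (bond order 0.02), C1-S7 at 1.93 Å (0.80).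

How many stages does the path run through? The blind forecast that the path would run in one stage holds: the path has a single stage.

Where does the transition state lie? The transition state lies at 59% of the stretch of the path in which the bonds change. What do C2-N3 and C1-S7 look like there? At 59% of the stretch of the path in which the bonds change the electronic energy at B3LYP-D3(BJ)/def2-SVP in the gas phase is 13.3 kcal/mol above the minimum at the reactant end of the path, with C2-N3 at 2.25 Å (bond order 0.31), C1-S7 at 2.53 Å (0.32). The blind forecast that the transition state would be early does not hold: the two forming and breaking bonds have made 47% of their change in bond order at the transition state, on average: by that measure (under 40% early, over 60% late) it is central; where it lies on the way, in per cent of the stretch, is another measure.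

How high is the climb? The calculation reaches a barrier in electronic energy above the minimum at the reactant end of the path at ωB97M-V/def2-TZVP//B3LYP-D3(BJ)/def2-SVP in the gas phase that comes to 23.6 kcal/mol. The path itself has a barrier in electronic energy above the minimum at the reactant end of the path at B3LYP-D3(BJ)/def2-SVP in the gas phase that comes to 13.3 kcal/mol. The blind forecast of 22.0 kcal/mol for the barrier in electronic energy above the minimum at the reactant end of the path at B3LYP-D3(BJ)/def2-SVP in the gas phase lies 8.7 kcal/mol over the calculated value.

Do C1-S7 and C2-N3 change together, or one after the other? C1-S7 is half changed at 48% of the stretch of the path in which the bonds change, and C2-N3 is half changed at 71% of that stretch. The blind forecast that C1-S7 would change before C2-N3 along the path holds: along the path C2-N3 lags behind C1-S7.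

Back to C2-N3 and C1-S7 once more: at 100% of the stretch of the path in which the bonds change the electronic energy at B3LYP-D3(BJ)/def2-SVP in the gas phase is 3.7 kcal/mol below the minimum at the reactant end of the path, with C2-N3 at 1.53 Å (bond order 0.91), C1-S7 at 2.88 Å (0.04).

At 100% of that stretch the path is not yet at its end: the energy there lies 20.5 kcal/mol above the minimum at the product end of the path. The step has a -24.2 kcal/mol reaction energy in electronic energy between the minima at the two ends of the path at B3LYP-D3(BJ)/def2-SVP in the gas phase. The def2-SVP basis is too small for the bonds of oxidised sulfur. B3LYP-D3(BJ)/def2-SVP puts this step's reaction energy too low: on the same geometries ωB97M-V/def2-TZVP gives -18.0 kcal/mol.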